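A diazo group stands next to a ketone carbonyl in `CC(=O)N(C)[C@@H](C)C(=O)C=[N+]=[N-]`, and on the far side of that carbonyl stands a carbon that carries an amide nitrogen. The reaction as drawn is `CC(=O)N(C)[C@@H:2](C)[C:9](=O)[CH:6]=[N+:1]=[N-:5]>>CC(=O)N(C)[C@@H:2](C)[CH:6]=[C:9]=O.[N:1]#[N:5]`.

As drawn, from left to right, this step is a Wolff rearrangement.

What sits on the carbon skeleton at the reacting atoms? C2 carries a hydrogen, a methyl group and the amide nitrogen, which in turn bears a methyl group and an acetyl group. The fourth bond of C2 goes to C9, and C2 is drawn as a stereocentre on both sides of the reaction. C9 is the carbonyl carbon, with its oxygen and with single bonds to C2 and C6.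

What sits at the other end of the chain? C6 carries one hydrogen and is joined to C9 by a single bond and to N1 by a double bond. N1 bears the formal positive charge. N5 is the terminal nitrogen, bears the formal negative charge and is joined to N1 by a double bond.

Which bonds are lost, and which is new? Two bonds break: C2-C9 and C6-N1. One bond forms: C2-C6.

Which bonds stay and change their order? C9-C6 rises to a double bond. N1-N5, drawn double in the reactant, is drawn triple on the right.

What is new in the products? The organic product is the ketene `CC(=O)N(C)[C@@H:2](C)[CH:6]=[C:9]=O`, in which C6 bears its hydrogen and the new substituent C2, and C9 bears its oxygen and C6 alone. The two nitrogens stand apart as neutral `N#N`.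

Both barriers count from the reactant at its lowest located minimum, at B3LYP-D3(BJ)/def2-SVP in the gas phase, with geometries and harmonic frequencies of that level; in this class one molecule passes through the saddle point.

The energy that vibrations keep at absolute zero, the zero-point energy, differs between starting point and saddle point: that difference is added.

This reaction's barrier: 44.3 kcal/mol in electronic energy, 40.8 kcal/mol with zero-point energy; the correction is -3.5 kcal/mol.

Over 104 counted reactions of the class: a median of -3.6 kcal/mol, -3.9 kcal/mol to -3.3 kcal/mol for four in five.

For a further reaction of the class: its electronic barrier less 3.6 kcal/mol, margin 0.3 kcal/mol: enough in at least four of five counted reactions.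

For this reaction the median correction gives 40.7 kcal/mol, the computed barrier 40.8 kcal/mol: a gap of 0.1 kcal/mol, inside the margin. On the same geometries the more reliable ωB97M-V/def2-TZVP gives this step an electronic barrier of 37.0 kcal/mol.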